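`C[Se@@:5](=[O:1])[CH2:2][CH2:9]c1ccoc1`

The selenium atom Se5 carries a methyl group and the doubly bonded oxygen O1, and it is joined to the methylene carbon C2; C2 is joined in turn to C9, another methylene carbon, which bears a furan ring and the hydrogen H9. The reaction as drawn is `C[Se@@:5](=[O:1])[CH2:2][CH2:9]c1ccoc1>>C[Se:5][OH:1].c1cc([CH:9]=[CH2:2])co1`. As drawn, from left to right, this step is a selenoxide syn elimination. The reactant `C[Se@@:5](=[O:1])[CH2:2][CH2:9]c1ccoc1` is one neutral molecule, with a stereo mark at Se5 and with C9 attached to a ring carbon that has no bond to the ring oxygen. The chain H9, C9, C2, Se5, O1 runs through this molecule, and its two end atoms are the partners of the new bond. The product side holds two neutral molecules. The first, `C[Se:5][OH:1]`, is a selenenic acid: H9-O1 is its new bond, the selenium-oxygen bond is drawn single, and Se5 carries no stereo mark. The second, `[CH2:2]=[CH:9]c1ccoc1`, is a vinylfuran, with C2 as the terminal methylene carbon of the vinyl group and C9 as the vinyl carbon on the ring. H9-C9 breaks. C2-Se5 breaks as well, and this bond joined the two product molecules. C9-C2 rises to a double bond. Both reaction energies are differences between the separate, relaxed molecules of the two sides, product side less reactant side; energies, geometries and harmonic frequencies alike come from B3LYP-D3(BJ)/def2-SVP, gas phase; throughout this class one molecule becomes two. This step has an electronic reaction energy of 0.8 kcal/mol; with zero-point energy it stands at -1.4 kcal/mol: a correction of -2.2 kcal/mol. Zero-point energy is what vibrations hold even at absolute zero; one molecule ends as two, so some vibrations have turned into free motion, and the product side holds less zero-point energy. Over all 8,144 computed steps in which one molecule becomes two, whatever their class, none larger than 24 non-hydrogen atoms, the median correction is -3.8 kcal/mol, four in five from -5.0 kcal/mol to -2.4 kcal/mol; a step of an unknown class can go by this: take 3.8 kcal/mol off its electronic reaction energy, give or take 1.4 kcal/mol. Set apart as this class, 106 counted steps show a median correction of -2.3 kcal/mol, with -2.7 kcal/mol to -1.9 kcal/mol for four in five; the step told here stands inside that range. With the class known, take 2.3 kcal/mol off a further step's electronic reaction energy to get the one with zero-point energy, with a margin of 0.4 kcal/mol, that range's farthest reach from its median; a margin here is on the correction alone, not on the reaction energy's own accuracy. For this step the count of molecules alone leads to -3.0 kcal/mol, the calculation to -1.4 kcal/mol: a gap of 1.6 kcal/mol, outside the count's margin of 1.4 kcal/mol. The class's rule, worked likewise: 0.8 kcal/mol less 2.3 kcal/mol gives -1.5 kcal/mol, 0.1 kcal/mol from the computed -1.4 kcal/mol, inside the class's margin of 0.4 kcal/mol; here the class's rule comes nearer.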